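In both molecules every bond stays in place through the step: each atom keeps its partners, and the start and the end carry the same drawing. The question concerns `C[O:6][c:5]1cc(/C=C2\OC(O)=C(c3cc(Cl)cc(Cl)c3)C2=O)c[cH:7][c:3]1-[c:4]1[cH:1]ccc[c:8]1C(F)(F)[F:10]`, compound P, and `COc1cc(Nc2nc3cc[cH:12][c:13](-[c:11]4[cH:14]c(F)cc[c:16]4[O:18]C)[c:15]3o2)cc(OC)c1OC`, compound Q. A neural network potential, OrbMol v2, supplied both geometries and energies. An answer begins at the moving bond, and in each drawing that bond is a single bond between aromatic carbons, with a methoxy group on a ring at the axis. In each the step is a biaryl-type turn through the plane. The difference at the moving part lies in the rings themselves. In compound P, C3-C4 joins separate benzene rings, each with its own substituents. In compound Q, C11-C13 joins a benzene ring, which also carries a fluorine atom, to a benzoxazole through its benzene ring.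

Take the first drawing. Of the four atoms beside the axis of compound P, C7 bears a hydrogen, C5 bears a methoxy group, C1 bears a hydrogen and C8 bears a trifluoromethyl group. The ring holding C5 also carries an arm far from the axis, a furanone attached through a carbon-carbon double bond and bearing a hydroxy group and a dichlorophenyl ring. During the turn the edges of the rings pair up in a fixed way. Going through the plane brings C5 of compound P past C1 and C7 past C8. The angle between the two ring planes of compound P goes from about 85° in the starting form to 0° at the top of the barrier and to about 85° in the final form. The dihedral angle C5-C3-C4-C8 of compound P is 180° at the top of the barrier. Where C5 of compound P passes C1, O6···H1 closes to 1.87 Å at the top of the barrier, and on the edge where C7 of compound P faces C8, the closest contact at the top of the barrier is H7···F10 at 2.04 Å. At the top of the barrier C3-C4 of compound P comes to 1.52 Å; it is 1.49 Å in the starting form and 1.49 Å in the final form, and the angle C7-C3-C4 of compound P reads 122° at the top of the barrier, against 121° in the starting form and 121° in the final form. Now the energy can be stated. Gas-phase electronic energy is meant, and barriers count from the first minimum. The step costs a 17.4 kcal/mol barrier for compound P. One starting conformer of each molecule was followed. The end of compound P lies at 0.0 kcal/mol against the start, which counts as level. In each molecule one way over the top was computed, and more may exist.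

The second drawing follows the same order. Of the four atoms beside the axis of compound Q, C15 belongs to a fused ring, C12 bears a hydrogen, C16 bears a methoxy group and C14 bears a hydrogen. Its arm, a trimethoxyphenylamino group, sits on the oxazole carbon, far from the axis. Going through the plane brings C16 of compound Q past C12 and C14 past C15. The twist of one ring against the other of compound Q moves from about 50° through 0° at the top of the barrier to about 50°. Where C16 of compound Q passes C12, O18···H12 closes to 2.02 Å at the top of the barrier. The same turn takes a climb of 4.7 kcal/mol to the saddle point for compound Q. The potential was trained to reproduce ωB97M-V/def2-TZVPD results. End minus start of compound Q is 0.1 kcal/mol, too little to call one the lower.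

The comparison closes the answer. Compound Q passes over a barrier 12.7 kcal/mol lower than that of compound P. Their rings, their groups at the axis and their arms all stand apart in the drawings. These are different molecules, so a gap in barrier need not come from the axis alone.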